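How high is the barrier of the step `O=[C:3]=[C:5](F)F.N#C[C:9]#[C:2]C#N>>N#C[C:9]1=[C:2](C#N)[C:5](F)(F)[C:3]1=O` at each of five levels of theory on one set of structures, and how far do the numbers differ from level to level?

Two bonds have to be made, C5-C2 and C3-C9, and no bond is drawn as breaking. C3 carries the oxygen and is double-bonded to C5, which carries the two fluorine atoms. C9 and C2 are the triply bonded carbons of the alkyne, and each bears a cyano group. In the product, C5-C3 drops to a single bond, and C9-C2 is drawn triple on the left and double on the right. The carbons C9, C2, C5 and C3 make up a four-membered ring in the product, with the oxygen on C3 and the two fluorine atoms on C5. The step drawn here, read from left to right, is a [2+2] cycloaddition of a ketene with an alkyne to a cyclobutenone.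

The saddle point and the minima on both sides were optimised at B3LYP-D3(BJ)/def2-SVP, and every other level here is a single point on those structures. How high is the saddle point at that level? What do the other levels give for it? What happens to the reaction energy from level to level?

The setting, unless another is named: electronic energy, B3LYP-D3(BJ)/def2-SVP, the gas phase, with a barrier measured from the separated molecules. On its own structures, the calculation arrives at a barrier of 11.4 kcal/mol in electronic energy above the separated molecules at B3LYP-D3(BJ)/def2-SVP in the gas phase. A first single point comes to a barrier of 14.5 kcal/mol in electronic energy above the separated molecules at B3LYP/6-31G(d)//B3LYP-D3(BJ)/def2-SVP in the gas phase. A second, in another basis set, yields a barrier of 16.5 kcal/mol in electronic energy above the separated molecules at B3LYP/def2-SVP//B3LYP-D3(BJ)/def2-SVP in the gas phase. Two levels with other functionals remain, both in one basis set. One of them shows a barrier of 11.8 kcal/mol in electronic energy above the separated molecules at PBE0-D3(BJ)/def2-TZVP//B3LYP-D3(BJ)/def2-SVP in the gas phase. The other shows a barrier of 18.8 kcal/mol in electronic energy above the separated molecules at ωB97X-D/def2-TZVP//B3LYP-D3(BJ)/def2-SVP in the gas phase.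

Now the product side of the step. The geometry's own level gives a reaction energy of -64.2 kcal/mol in electronic energy between the separate, relaxed molecules of the two sides at B3LYP-D3(BJ)/def2-SVP in the gas phase. The first single point has a reaction energy of -61.3 kcal/mol in electronic energy between the separate, relaxed molecules of the two sides at B3LYP/6-31G(d)//B3LYP-D3(BJ)/def2-SVP in the gas phase, and the second has a reaction energy of -59.4 kcal/mol in electronic energy between the separate, relaxed molecules of the two sides at B3LYP/def2-SVP//B3LYP-D3(BJ)/def2-SVP in the gas phase. The two remaining levels show a reaction energy of -69.7 kcal/mol in electronic energy between the separate, relaxed molecules of the two sides at PBE0-D3(BJ)/def2-TZVP//B3LYP-D3(BJ)/def2-SVP in the gas phase and a reaction energy of -66.3 kcal/mol in electronic energy between the separate, relaxed molecules of the two sides at ωB97X-D/def2-TZVP//B3LYP-D3(BJ)/def2-SVP in the gas phase.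

Each barrier can now be set against the one at the geometry's own level, in the same order of levels. For the first single point, in electronic energy in the gas phase, the change from B3LYP-D3(BJ)/def2-SVP to B3LYP/6-31G(d)//B3LYP-D3(BJ)/def2-SVP raises the barrier, counted from the separated molecules, by 3.1 kcal/mol. With the second, in electronic energy in the gas phase, the change from B3LYP-D3(BJ)/def2-SVP to B3LYP/def2-SVP//B3LYP-D3(BJ)/def2-SVP raises the barrier, counted from the separated molecules, by 5.1 kcal/mol. For the first of the two levels with other functionals, in electronic energy in the gas phase, the change from B3LYP-D3(BJ)/def2-SVP to PBE0-D3(BJ)/def2-TZVP//B3LYP-D3(BJ)/def2-SVP moves the barrier, counted from the separated molecules, by 0.4 kcal/mol: the two values count as about the same. And for the remaining one, in electronic energy in the gas phase, the change from B3LYP-D3(BJ)/def2-SVP to ωB97X-D/def2-TZVP//B3LYP-D3(BJ)/def2-SVP raises the barrier, counted from the separated molecules, by 7.4 kcal/mol.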